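In `C/[N+:4]([O-:2])=[CH:9]/c1ccc(Cl)cc1.[CH:3]#[CH:6]>>C[N:4]1[O:2][CH:6]=[CH:3][C@@H:9]1c1ccc(Cl)cc1`, a methyl group sits on the formally positive N4, the formally negative O2 is bonded to that same nitrogen, and C9 bears one hydrogen and a benzene ring with a chlorine opposite its point of attachment. C3 and C6, the two ends of the triple bond, carry one hydrogen each.

Which bonds must change? Reading the two sides, C9-C3 forms and O2-C6 forms, two new bonds in all. C9-N4 drops to a single bond, and the triple bond C3-C6 is a double bond in the product, which holds a ring of five atoms.

The step drawn here, read from left to right, is a 1,3-dipolar cycloaddition of a nitrone to an alkyne.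

Where was the path located? The saddle point and the minima on both sides were optimised at B3LYP-D3(BJ)/def2-SVP, and at the saddle point the reacting atoms form a ring of five atoms. Every other level here is a single point on those structures.

How high is the barrier at the level of the geometry? For the energies, the level is B3LYP-D3(BJ)/def2-SVP in the gas phase, the energies are given in electronic energy and a barrier is counted from the separated molecules, unless something else is named. The calculation arrives at an 11.7 kcal/mol barrier above the separated molecules, in electronic energy at B3LYP-D3(BJ)/def2-SVP in the gas phase.

What do the other levels give for this saddle point? A first single point carries a 17.2 kcal/mol barrier above the separated molecules, in electronic energy at B3LYP/6-31G(d)//B3LYP-D3(BJ)/def2-SVP in the gas phase. Keeping the name of the geometry's level and changing the basis set brings a 16.2 kcal/mol barrier above the separated molecules, in electronic energy at B3LYP-D3(BJ)/def2-TZVP//B3LYP-D3(BJ)/def2-SVP in the gas phase. The next pair of levels opens with a 10.1 kcal/mol barrier above the separated molecules, in electronic energy at PBE0-D3(BJ)/def2-SVP//B3LYP-D3(BJ)/def2-SVP in the gas phase. Its second basis set comes with a 13.9 kcal/mol barrier above the separated molecules, in electronic energy at PBE0-D3(BJ)/def2-TZVP//B3LYP-D3(BJ)/def2-SVP in the gas phase. The remaining level comes out with a 15.7 kcal/mol barrier above the separated molecules, in electronic energy at M06-2X/6-311+G(d,p)//B3LYP-D3(BJ)/def2-SVP in the gas phase.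

And what separates the two sides of the step? The geometry's own level has a -44.7 kcal/mol reaction energy between the separate, relaxed molecules of the two sides, in electronic energy at B3LYP-D3(BJ)/def2-SVP in the gas phase. The first single point has a -41.7 kcal/mol reaction energy between the separate, relaxed molecules of the two sides, in electronic energy at B3LYP/6-31G(d)//B3LYP-D3(BJ)/def2-SVP in the gas phase. With the changed basis set the step shows a -38.0 kcal/mol reaction energy between the separate, relaxed molecules of the two sides, in electronic energy at B3LYP-D3(BJ)/def2-TZVP//B3LYP-D3(BJ)/def2-SVP in the gas phase. The next pair opens with a -52.6 kcal/mol reaction energy between the separate, relaxed molecules of the two sides, in electronic energy at PBE0-D3(BJ)/def2-SVP//B3LYP-D3(BJ)/def2-SVP in the gas phase. Its second basis set carries a -47.4 kcal/mol reaction energy between the separate, relaxed molecules of the two sides, in electronic energy at PBE0-D3(BJ)/def2-TZVP//B3LYP-D3(BJ)/def2-SVP in the gas phase. The remaining level has a -44.9 kcal/mol reaction energy between the separate, relaxed molecules of the two sides, in electronic energy at M06-2X/6-311+G(d,p)//B3LYP-D3(BJ)/def2-SVP in the gas phase.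

How far does each barrier stand from that of the geometry's own level? For the first single point, going from B3LYP-D3(BJ)/def2-SVP to B3LYP/6-31G(d)//B3LYP-D3(BJ)/def2-SVP, in electronic energy in the gas phase, raises the barrier, counted from the separated molecules, by 5.5 kcal/mol. For the changed basis set, going from B3LYP-D3(BJ)/def2-SVP to B3LYP-D3(BJ)/def2-TZVP//B3LYP-D3(BJ)/def2-SVP, in electronic energy in the gas phase, raises the barrier, counted from the separated molecules, by 4.5 kcal/mol. Turning to the next pair, going from B3LYP-D3(BJ)/def2-SVP to PBE0-D3(BJ)/def2-SVP//B3LYP-D3(BJ)/def2-SVP, in electronic energy in the gas phase, lowers the barrier, counted from the separated molecules, by 1.6 kcal/mol. With its second basis set, going from B3LYP-D3(BJ)/def2-SVP to PBE0-D3(BJ)/def2-TZVP//B3LYP-D3(BJ)/def2-SVP, in electronic energy in the gas phase, raises the barrier, counted from the separated molecules, by 2.2 kcal/mol. For the remaining level, going from B3LYP-D3(BJ)/def2-SVP to M06-2X/6-311+G(d,p)//B3LYP-D3(BJ)/def2-SVP, in electronic energy in the gas phase, raises the barrier, counted from the separated molecules, by 4.0 kcal/mol.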